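`C[C@:3]12C[C@H](C(F)(F)F)[C@H:4]([N:7]=[N:5]1)[N:8]=[N:9]2`

How far along its path does the saddle point of this step lie, and where does that place the step among the others of its class?

Two bonds have to break, C3-N9 and N8-C4, and no bond has to form between atoms that are unconnected at the outset: `C[C@:3]12C[C@H](C(F)(F)F)[C@H:4]([N:7]=[N:5]1)[N:8]=[N:9]2>>C[C:3]1=[N:5][N:7]=[CH:4][C@@H](C(F)(F)F)C1.[N:8]#[N:9]`.

As drawn, from left to right, this step is a retro-Diels-Alder loss of dinitrogen from the bicyclic adduct of an azine and an alkene.

The reactant `C[C@:3]12C[C@H](C(F)(F)F)[C@H:4]([N:7]=[N:5]1)[N:8]=[N:9]2` has two bridgehead carbons, C3 and C4, joined by three bridges of two atoms each. One bridge is the pair N5 and N7, linked by a double bond. The second is the pair N9 and N8, also linked by a double bond. The third is a pair of carbons: a methylene group attached to C3, and a ring carbon attached to C4 that carries a hydrogen and the trifluoromethyl group. Any two of the bridges make a six-membered ring as drawn.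

C3 carries a methyl group and no hydrogen. Its four neighbours are the methyl carbon, the methylene carbon, N5 and N9. C4 carries a hydrogen. Its four neighbours are that hydrogen, the carbon bearing the trifluoromethyl group, N7 and N8. The two reacting carbons thus differ as drawn: one bears a methyl group and the other a hydrogen, the methylene group stands next to C3, and the trifluoromethyl group stands on the carbon next to C4.

With C3-N9 and N8-C4 broken, the atoms N9 and N8 leave as dinitrogen, `[N:8]#[N:9]`, and N9-N8 rises to a triple bond. The remaining atoms stay in one ring. C3-N5 rises to a double bond, C4-N7 rises to a double bond, and N7-N5 drops to a single bond. The product `C[C:3]1=[N:5][N:7]=[CH:4][C@@H](C(F)(F)F)C1` is a six-membered ring made of C3, N5, N7, C4, the carbon bearing the trifluoromethyl group, and the methylene carbon. In it C3 still bears the methyl group and C4 still bears its hydrogen. The carbon with the trifluoromethyl group still bears its own hydrogen and stands between C4 and the methylene carbon.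

How far a bond has come means the share that it has made of its change in Wiberg bond order between the path's two ends; energies are electronic, at B3LYP-D3(BJ)/def2-SVP, in the gas phase, counted from the minimum at the reactant end of the path.

This step's barrier is 9.3 kcal/mol and its reaction energy -37.0 kcal/mol.

The saddle point in numbers: C3-N9 1.82 Å (bond order 0.55) and N8-C4 1.80 Å (bond order 0.58).

On the mean the two breaking bonds have come 42% of their way at the saddle point; the 376 steps of its class computed alike show a median of 39%, eight of ten between 36% and 42%: this step lies at the upper edge of that span, within a point of its end.

Of these steps the half with a reaction energy of -35.3 kcal/mol or under has its saddle points at a median of 38%, the other half at 39%: within a point of each other: in this class the two halves do not part; this step is of the more downhill half.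

Three classes, computed alike and ordered by their median reaction energies, each with that median and, behind it, the median of how far the bonds have come at its saddle points: this step's class, 376 steps: -35.3 kcal/mol, 39%; a 1,3-shift of boron from carbon to oxygen in an alpha-boryl ketone, 65 steps: -15.1 kcal/mol, 51%; a four-centre beta-elimination of a 2-substituted ethylsilane, 117 steps: -7.2 kcal/mol, 54%.

A next step of this step's class has 3 points to allow for around the class's median: eight of ten or more of its steps keep within that.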